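What does the barrier of this step come to in each of two calculations on the same geometries, and what do I allow for on a next step of its class?

Begin with the drawing, where the reacting atoms carry their labels: `CC(=O)[N-:2]/[N+:5](C)=[N:3]/C(F)F.CO[C:6]#[CH:7]>>CO[C:6]1=[CH:7][N:2](C(C)=O)[N:5](C)[N:3]1C(F)F`. As drawn, from left to right, this step is a 1,3-dipolar cycloaddition of an azimine to an alkyne.

Look at the groups on the azimine. Its three nitrogens form a chain, N2, N5, N3. N2 carries an acetyl group and the formal negative charge. N5, in the middle of the chain, carries a methyl group and the formal positive charge; it is joined to N2 by a single bond and to N3 by a double bond. N3 carries a difluoromethyl group.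

Now the alkyne. C6 carries a methoxy group, bound through its oxygen, and C7 at the other end carries a hydrogen. Neither carbon bears a formal charge.

Two bonds form, N3-C6 and N2-C7. The nitrogen with the difluoromethyl group is thereby joined to the carbon with the methoxy group, and the nitrogen with the acetyl group to the carbon with the hydrogen. N3-N5 drops to a single bond, and C6-C7 drops to a double bond. At the saddle point the reacting atoms N2, N5, N3, C6 and C7 form a ring of five atoms.

What is new in the product is a neutral ring of five atoms, with three nitrogens in a row and one carbon-carbon double bond; the formal charges on N2 and N5 are gone.

Both barriers are electronic energies in the gas phase, counted from the separated molecules, on geometries from B3LYP-D3(BJ)/def2-SVP. At B3LYP/def2-SVP this step's barrier is 14.0 kcal/mol, at B3LYP-D3(BJ)/def2-SVP 6.4 kcal/mol: a move by -7.6 kcal/mol. That move has a median of -8.8 kcal/mol in its class (255 steps computed alike) and runs from -10.2 kcal/mol to -7.4 kcal/mol in eight of ten: this step lies inside that span. What to allow for on a next step of this class computed alike: 1.4 kcal/mol around the barrier at B3LYP/def2-SVP with the class's median added, as in eight of ten or more of these steps. Tried on this step: 5.2 kcal/mol expected, 6.4 kcal/mol found at B3LYP-D3(BJ)/def2-SVP: off by 1.2 kcal/mol, inside the allowance.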